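The bonds to make and to break in this step can be read from the drawn reaction: `COC(=O)[N+:4](=[O:5])[O-:3].C[CH:6]=[CH2:7]>>COC(=O)[N:4]1[O:5][CH2:7][C@@H:6](C)[O:3]1`. Two bonds form, O5-C7 and O3-C6. No bond breaks outright: O5-N4 drops to a single bond and C7-C6 drops to a single bond, and each of these pairs of atoms stays joined. N4-O3 is drawn as a single bond on both sides of the arrow.

On the left stands `COC(=O)[N+:4](=[O:5])[O-:3]`, a methyl ester whose carbonyl carbon carries a nitro group directly. Nitrogen N4 holds three groups: the carbonyl carbon of the ester, O5 through a double bond and O3 through a single bond. As drawn, N4 has a formal plus charge and O3 a formal minus charge. O3, N4 and O5 make a chain of three atoms with N4 in the middle. The other partner is propene, `[CH2:7]=[CH:6]C`. C6 bears the methyl group and one hydrogen, C7 is the methylene end, and the two share a double bond.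

Each end of the chain takes one alkene carbon: O5 goes to the methylene end C7, and O3 goes to the methyl-bearing carbon C6. The product is `COC(=O)[N:4]1[O:5][CH2:7][C@@H:6](C)[O:3]1`. Walking round its ring, one meets N4, O5, C7, C6, O3 and then N4 again. N4 now carries three single bonds, to O5, to O3 and to the ester carbon, and the formal charges of the left side are gone. C6 is a stereocentre holding the methyl group, one hydrogen, O3 and C7, and the product is drawn as a single configuration. The ester group and the methyl group take part in none of the bond changes. At the transition state the reacting atoms form a ring of five atoms, and the shape is endo.

Each number in a solvent rests on single points at the gas-phase geometries, in electronic energy at B3LYP-D3(BJ)/def2-SVP, and is set against the gas phase; the barrier is counted from the complex of the two partners; up to 0.5 kcal/mol counts as about the same. The calculation gives this step a barrier of 23.7 kcal/mol in the gas phase. In acetonitrile the conductor-like model lowers the barrier by 0.4 kcal/mol and SMD lowers it by 0.2 kcal/mol: both count as about the same as in the gas phase. In toluene the conductor-like model lowers the barrier by 0.1 kcal/mol and SMD raises it by 0.2 kcal/mol: both count as about the same as in the gas phase. In the conductor-like model the barrier comes out about the same in acetonitrile and in toluene: 0.3 kcal/mol apart. Charges are IAO charges. The labelled atoms are the nitro nitrogen N4, its two oxygens O3 and O5, and the alkene carbons C6 and C7; O5-C7 and O3-C6 form at them, while O5-N4 and C7-C6 drop to single bonds. Signs aside, the labelled atoms bear 0.39 e less charge at the transition state than at the reactant end of the path. Of every 100 steps computed alike whose labelled atoms bear over 0.10 e less charge, signs aside, at the transition state, acetonitrile in the conductor-like model lowers the barrier in 31, leaves it about the same in 36 and raises it in 33: this step is one of the 36 with about the same barrier; in SMD acetonitrile leaves this step's barrier about the same.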